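`[CH2:1]=[N+:9]=[N-:2].O=[N+]([O-])c1ccc([C:3]#[CH:8])cc1`

Which atoms make up the ring in this step, and what happens to the bonds among them?

The ring has five atoms, C1, N9, N2, C3 and C8, and they come from the two molecules on the left of this scheme: `[CH2:1]=[N+:9]=[N-:2].O=[N+]([O-])c1ccc([C:3]#[CH:8])cc1>>O=[N+]([O-])c1ccc([C:3]2=[CH:8][CH2:1][N:9]=[N:2]2)cc1`. The step drawn here, read from left to right, is a 1,3-dipolar cycloaddition of a diazo compound to an alkyne.

The molecule `[CH2:1]=[N+:9]=[N-:2]` is diazomethane, a chain of three heavy atoms. C1 is a methylene end with two hydrogens, N9 in the middle bears a formal positive charge, and N2 at the other end bears a formal negative charge. The molecule `[CH:8]#[C:3]c1ccc([N+](=O)[O-])cc1` is a terminal alkyne with the triple bond C8-C3. C8 carries one hydrogen, and C3 carries a benzene ring with a nitro group para to the alkyne.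

On the product side stands one molecule, `O=[N+]([O-])c1ccc([C:3]2=[CH:8][CH2:1][N:9]=[N:2]2)cc1`, in which the five atoms are closed into a ring. Two bonds are new: C1-C8 forms between the methylene carbon and the hydrogen-bearing alkyne carbon, and N2-C3 forms between the terminal nitrogen and the aryl-bearing carbon. No bond is lost outright: C1-N9 drops to a single bond, and C8-C3 drops to a double bond. N9 and N2 carry no formal charge in the product.

Energies, geometries and harmonic frequencies alike come from B3LYP-D3(BJ)/def2-SVP, gas phase; throughout this class two molecules become one; a reaction energy here is the product side's energy less the reactant side's, taken between the separate, relaxed molecules of the two sides; free energies are for ideal gases at 298.15 K, each species at 1 atm. This step's reaction energy is -56.4 kcal/mol in electronic energy and -39.2 kcal/mol in free energy: a correction of +17.2 kcal/mol. Two molecules end as one, so free motion has turned into vibration: the entropy term alone comes to +13.4 kcal/mol; the rest of the correction, +3.8 kcal/mol, is zero-point energy and thermal enthalpy. Whatever the class, over 22,021 computed steps in which two molecules become one, the largest with 28 non-hydrogen atoms, +18.1 kcal/mol is the median correction, and from +16.1 kcal/mol to +19.7 kcal/mol lie four in five; a step of an unknown class can go by this: add 18.1 kcal/mol to its electronic reaction energy, give or take 2.0 kcal/mol. That count is mostly of cycloadditions, though, and a whole class of any kind can lie outside its margin, often at about 15 kcal/mol. The 479 steps counted for this class have their median correction at +17.6 kcal/mol, and four in five of the corrections lie between +15.8 kcal/mol and +19.3 kcal/mol; this step lies inside that range. The reaction energy in free energy of a further step of this class is estimated by its electronic reaction energy plus 17.6 kcal/mol, the margin being 1.8 kcal/mol, as far as that range reaches from the median; neither margin says how accurate a reaction energy is at this level: each measures the spread of the correction. Worked on this step, the rule by the count of molecules gives -38.3 kcal/mol; computed: -39.2 kcal/mol; 0.9 kcal/mol apart, inside the count's margin of 2.0 kcal/mol. The class's rule yields -56.4 kcal/mol plus 17.6 kcal/mol, that is -38.8 kcal/mol, and leaves 0.4 kcal/mol to the computed -39.2 kcal/mol: inside the class's margin of 1.8 kcal/mol; on this step the class's rule is the closer of the two.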